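`[C-:8]#[O+:3].C[C:7](=[O:2])[O:1][C:9](=O)O`

The bonds that change here lie in a ring of five atoms at the transition state: C8, C9, O1, C7 and O2. Carbon monoxide, `[C-:8]#[O+:3]`, brings only C8 into that ring, with O3 hanging outside it. The other four atoms belong to the mixed anhydride `C[C:7](=[O:2])[O:1][C:9](=O)O`, in which O1 bridges the acetyl carbon C7 and the carboxyl carbon C9, while O2 is the carbonyl oxygen on C7.

The product is `C[C:7]([O:2][C:8](=[O:3])[C:9](=O)O)=[O:1]`. Reading the two drawings against each other, C8 ends up wedged between C9 and O2. C8-C9 forms and C8-O2 forms, while C9-O1 breaks. The acetate unit swaps its roles as it goes. O2, drawn as the carbonyl oxygen at the start, is the bridging oxygen at the end, and C7-O2 drops to a single bond. O1, released from C9, becomes the new carbonyl oxygen, and C7-O1 rises to a double bond. At C8 the triple bond to O3 of the starting drawing is an ordinary carbonyl in the product.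

That leaves several things open which the drawings cannot tell. Does C8 attach to carbon and to oxygen in one go, or does one new bond run ahead of the other? Where along the way does the transition state sit? How high is the climb?

To follow this, a measure for each bond is needed: the bond orders are of Wiberg's kind, in the IAO basis. For the energies, barriers are counted from the complex of the two partners; unless something else is named they are given in electronic energy, in the gas phase, at B3LYP-D3(BJ)/def2-SVP.

Start at the reactant end and look at the two gaps that C8 has to close, and at the bridge from C9 to O1. In the calculation, 2% into the stretch of the path in which the bonds change, the electronic energy at B3LYP-D3(BJ)/def2-SVP in the gas phase stands at 11.5 kcal/mol above the complex of the two partners; C8-C9 is 2.39 Å long (bond order 0.07), C8-O2 is 2.37 Å long (0.07), C9-O1 is 1.41 Å long (0.90).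

The next thing to look for is the top of the path. The computed profile locates it plainly: the transition state lies at 41% of the stretch of the path in which the bonds change. The climb to that point is a barrier in electronic energy above the complex of the two partners at B3LYP-D3(BJ)/def2-SVP in the gas phase that comes to 35.3 kcal/mol. A single-point energy on the same geometries gives a barrier in electronic energy above the complex of the two partners at ωB97M-V/def2-TZVP//B3LYP-D3(BJ)/def2-SVP in the gas phase that comes to 40.4 kcal/mol.

Now the question of sequence for the two new bonds at C8. On this, along the path C8-O2 lags behind C8-C9. The old bridge at C9 can be set against the new carbon-carbon bond in the same way: along the path C9-O1 lags behind C8-C9.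

What remains is the far side of the top. The things to check there are the same three distances, now read with the product drawing in mind, where C8 holds both C9 and O2 and where O1 belongs to C7 alone. On the product side, 75% into the stretch of the path in which the bonds change, the electronic energy at B3LYP-D3(BJ)/def2-SVP in the gas phase stands at 13.6 kcal/mol above the complex of the two partners; C8-C9 is 1.57 Å long (bond order 0.86), C8-O2 is 1.49 Å long (0.84), C9-O1 is 2.06 Å long (0.13).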